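`CC(C)C(C)(C)O[C-:5]=[NH2+:7].[CH4:1]`

Which bonds have to be made and broken among C1, H1, C5 and N7? Read them off the reaction as drawn: `CC(C)C(C)(C)O[C-:5]=[NH2+:7].[CH4:1]>>CC(C)C(C)(C)O[CH:5]([NH2:7])[CH3:1]`. What changes in this step is this: a carbon-carbon bond forms, a carbon-hydrogen bond forms, a carbon-hydrogen bond breaks and a carbon-nitrogen double bond becomes a single bond; the class of this step holds steps that start from two molecules, taken from a public data set and computed anew, that share one pattern of such changes with it. Membership goes by the changing bonds and by which of them share an atom, not by what else the molecules bear; the largest member has 10 non-hydrogen atoms.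

What are the two molecules? One partner is methane, with C1 at its centre and H1 as one of its four hydrogens. The other partner, `CC(C)C(C)(C)O[C-:5]=[NH2+:7]`, has C5 as its reacting carbon. As drawn, C5 has two neighbours, an oxygen and N7, holds no hydrogen and bears a formal negative charge. N7 is joined to C5 by a double bond, carries two hydrogens and bears a formal positive charge. The oxygen links C5 to a saturated carbon that carries two methyl groups and an isopropyl group.

Where does each change fall? C5 is the atom that takes up both new partners. C1-H1 breaks and C5-H1 forms, which gives H1 a new neighbour in C5. C5-C1 forms in the same step, and C1 is now attached directly to C5. Which atoms make up the ring at the saddle point? C1, H1 and C5 form a three-membered ring there, and N7 lies outside it. Outside that ring, C5-N7 drops to a single bond.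

What is new in the product, `[CH3:1][CH:5]([NH2:7])OC(C)(C)C(C)C`? C5 now bears four single bonds, to the oxygen, N7, the former H1 and the methyl carbon C1. N7 is a neutral amino nitrogen, and the formal charges of the reactant are gone.

B3LYP-D3(BJ)/def2-SVP for energies, geometries and harmonic frequencies alike, ideal gases at 298.15 K and 1 atm each; in this class two molecules meet at the saddle point, and barriers count from the separated molecules. The Gibbs free energy of activation is the electronic barrier plus the changes in zero-point energy and thermal enthalpy, plus the entropy term, which is minus the temperature times the change in entropy. A correction of +8.2 kcal/mol leads from this step's barrier of 41.8 kcal/mol in electronic energy to 50.0 kcal/mol in free energy. At the saddle point the two partners travel and tumble as one body; the free motion that is lost shows in the entropy term, +9.1 kcal/mol by itself. +9.3 kcal/mol is the median correction over 38 of the class's steps, and +7.8 kcal/mol to +10.6 kcal/mol holds four in five of them; the step told here lies inside that range. With only the electronic barrier of a further step in hand: add 9.3 kcal/mol, keep 1.5 kcal/mol as margin; at least four of five counted steps lay inside. Here: 41.8 kcal/mol plus 9.3 kcal/mol makes 51.1 kcal/mol, against 50.0 kcal/mol computed: 1.1 kcal/mol apart, inside the margin. This step's electronic barrier is better taken from ωB97M-V/def2-TZVP, which on the same geometries gives 50.3 kcal/mol.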